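I begin with what the forecaster could see. It had the two reactants, `O[CH:9]=[CH2:6]` and `C[N:5](C)[C:2]#N`, and the product `C[N:5](C)[CH:9](O)[CH2:6][C:2]#N`. It had the list of bonds that change. It had no energy, no length and no bond order from any calculation.

I read the drawings myself. C2-C6 forms. N5-C9 forms. N5-C2 breaks. C9-C6 drops to a single bond. The reacting atoms N5, C2, C6 and C9 close a ring of four atoms at the transition state. One molecule stands on the product side.

Now the forecaster's reasoning. The forecaster reasoned that adding a sigma bond over a pi bond through four centres has poor orbital overlap, and that the barrier should therefore be large without a catalyst. It expected some help from polarity. The forecaster pictured C6 as the nucleophilic end of the enol and C2 as the electrophilic cyano carbon. The forecaster argued that C9 would take on cationic character next to its hydroxyl group and would then accept N5. Against that help, the forecaster thought N5-C2 costly to break, since it assumed that the lone pair on nitrogen conjugates with the cyano group. It also reasoned that the gas phase would give separated charge no stabilisation. From these points the forecaster concluded where the barrier should lie.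

On geometry, the forecaster expected N5-C2 to be clearly stretched at the saddle point, with N5 expected to stay partly attached to C2. It expected the N5-C9 gap to be long compared with the product bond. The forecaster judged the reaction to be moderately energy-releasing, and from that and the two lengths it inferred that the transition state would be central.

The energies are electronic energies at B3LYP-D3/TZVP in the gas phase, each side as the set optimised it, each molecule on its own: the energies and the saddle point come from the RGD1 data set, which assigned the saddle point to this reaction with a trained classifier and reports no path followed from it at a DFT level. Ours are the bond orders (Wiberg, IAO basis) and the IAO charges, at B3LYP-D3(BJ)/def2-SVP on the set's geometries.

I take the geometry before the energies. I look at the closing contact, and the optimised saddle point has an N5-C9 distance of 2.16 Å at the transition state. For that contact, the forecast of 2.30 Å for N5-C9 is 0.14 Å longer than the calculated value and counts as a hit. Next I turn to the bond that breaks, and I find an N5-C2 distance of 1.51 Å. The forecast of 1.90 Å for N5-C2 is 0.39 Å longer than the calculated value. The third changing bond of the ring shows a C2-C6 distance of 1.69 Å.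

How far has each bond come? In bond order, C2-C6 has made 65% of its change in bond order. For the other two, N5-C9 has made 34% of its change in bond order, and N5-C2 has made 30% of its change in bond order. I note the mean as well: on average the three forming and breaking bonds stand at 43% of their change in bond order. Where the saddle point sits is my next question, and the blind forecast that the transition state would be central holds: the transition state is central.

Now the energies. The step comes with a reaction energy of -24.2 kcal/mol. The way back has a reverse barrier of 68.1 kcal/mol above the product. In the forward direction the calculation gives a 43.9 kcal/mol barrier above the separate reactants. On this height, the blind forecast of 62.0 kcal/mol for the barrier lies 18.1 kcal/mol over the calculated value.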